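`COC[C@H:1](C)[OH:8].CC/[CH:6]=[N:4]/C>>COC[C:1](C)=[O:8].CC[CH2:6][NH:4]C`

`C[C@H:1](c1ccoc1)[OH:8].CC/[CH:6]=[N:4]/C>>C[C:1](c1ccoc1)=[O:8].CC[CH2:6][NH:4]C`

As drawn, from left to right, either reaction is an uncatalysed transfer of two hydrogens from an alcohol to an imine.

Both the methoxymethyl member and the 3-furyl member use the same imine: C6 carries an ethyl group and a hydrogen and is double-bonded to N4, and N4 carries a methyl group. The other partner is a secondary alcohol in each case, with C1 bearing a methyl group, the hydrogen H1 and the hydroxyl group O8-H8. The reacting atoms are the same in both. H1 moves from C1 to C6: H1-C1 breaks and H1-C6 forms. H8 moves from O8 to N4: O8-H8 breaks and H8-N4 forms. C1-O8 rises to a double bond, and C6-N4 drops to a single bond. The one group that differs stands directly on C1, the carbon that gives up H1. In the methoxymethyl member, it is a short chain: a methylene carbon bearing a methoxy oxygen. In the 3-furyl member, it is a five-membered furan ring of four carbons and one oxygen, joined to C1 through a ring carbon that is not next to the ring oxygen. Each alcohol becomes the matching ketone, with the carbonyl at C1, and the imine becomes the secondary amine N-methylpropylamine.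

At 1.0 kcal/mol or less a gap counts as too close to call; the barriers are given in electronic energy, in the gas phase; for either member a barrier is the height above the separated molecules; both levels use one set of geometries, optimised at B3LYP-D3(BJ)/def2-SVP.

The methoxymethyl member comes to a barrier of 31.1 kcal/mol at M06-2X/def2-TZVP, the 3-furyl member to one of 28.1 kcal/mol; between the two lies a gap of 3.0 kcal/mol, the 3-furyl member being the lower.

At ωB97M-V/def2-TZVP, the methoxymethyl member has a barrier of 30.6 kcal/mol and the 3-furyl member one of 27.7 kcal/mol; between the two lies a gap of 2.9 kcal/mol, the 3-furyl member being the lower.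

Between M06-2X/def2-TZVP and ωB97M-V/def2-TZVP the two barriers move by -0.5 kcal/mol (the methoxymethyl member) and -0.4 kcal/mol (the 3-furyl member); the gap between the two, counted as the 3-furyl member's barrier less the methoxymethyl member's, changes from -3.0 kcal/mol to -2.9 kcal/mol, by 0.1 kcal/mol.

Over 192 counted pairs, made of 189 reactions of this class, the median size of a barrier's move is 0.3 kcal/mol, that of a gap's move 0.2 kcal/mol; 0.4 kcal/mol or less is the move of eight gaps in ten; taken over the 100 pairs whose gap is called at M06-2X/def2-TZVP: the same order at ωB97M-V/def2-TZVP in 92, the other order in none, too close to call in 8; this pair is one of those counted.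

Turning to a further pair of the class, the gap at ωB97M-V/def2-TZVP is estimated as the gap at M06-2X/def2-TZVP, plus or minus 0.4 kcal/mol in eight cases of ten; the barriers themselves move somewhat further: 0.3 kcal/mol in the median against 0.2 kcal/mol, less than twice as far; these numbers are on the change of level alone, not on how true either level is.

This pair's gap moves by 0.1 kcal/mol, within the allowance of 0.4 kcal/mol; the 3-furyl member has the lower barrier at M06-2X/def2-TZVP and at ωB97M-V/def2-TZVP alike: the order holds.

How often such an estimate holds was counted on some computed cases of the class; for further cases it may hold less often.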